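What is "the barrier" of the step below, given that one saddle point can be quoted as several correct numbers?

In `C/[N+:1]([O-:6])=[CH:4]/C#N.CCN(C)[C:5]#[N:8]>>CCN(C)[C:5]1=[N:8][C@H:4](C#N)[N:1](C)[O:6]1`, C4 on the left carries a hydrogen and a cyano group and is double-bonded to N1, which carries a methyl group and O6. N1 bears the formal positive charge and O6 the formal negative one. In the other molecule, C5 carries a nitrogen with a methyl group and an ethyl group, and N8 is the terminal atom of the triple bond. C4-N8 forms and O6-C5 forms. C4-N1 drops to a single bond. N8-C5 is drawn triple on the left and double on the right. The product is a ring of five atoms: C5, N8, C4, N1 and O6. In that ring C4 still holds its hydrogen and its cyano group, N1 still holds its methyl group, and C5 still holds its substituted nitrogen. The formal charges are gone from the product as drawn. The step drawn here, read from left to right, is a 1,3-dipolar cycloaddition of a nitrone to a nitrile.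

Three questions are open. How high does the saddle point of this step stand above its starting molecules? How far does that figure move when other methods are applied to the same structures, and when a continuum medium enters? Where does the step end?

Barriers are counted from the separated molecules; unless something else is named they are given in electronic energy, in the gas phase, at ωB97M-V/def2-TZVP//B3LYP-D3(BJ)/def2-SVP. The calculation arrives at a barrier of 12.9 kcal/mol in electronic energy above the separated molecules at ωB97M-V/def2-TZVP//B3LYP-D3(BJ)/def2-SVP in the gas phase.

Other methods can be applied to the same structures, and five figures then stand side by side. Keeping the structures of the saddle point and of the minima on both sides as B3LYP-D3(BJ)/def2-SVP gave them, the barrier in electronic energy above the separated molecules in the gas phase is 9.7 kcal/mol at B3LYP-D3(BJ)/def2-SVP, 14.6 kcal/mol at B3LYP-D3(BJ)/def2-TZVP, 12.3 kcal/mol at PBE0-D3(BJ)/def2-TZVP, 15.6 kcal/mol at ωB97X-D/6-311+G(d,p) and 12.9 kcal/mol at ωB97M-V/def2-TZVP. Each figure can also be set against the one from the method that produced the geometries. In electronic energy in the gas phase, the change from B3LYP-D3(BJ)/def2-SVP to B3LYP-D3(BJ)/def2-TZVP//B3LYP-D3(BJ)/def2-SVP raises the barrier, counted from the separated molecules, by 4.9 kcal/mol. Likewise, in electronic energy in the gas phase, the change from B3LYP-D3(BJ)/def2-SVP to PBE0-D3(BJ)/def2-TZVP//B3LYP-D3(BJ)/def2-SVP raises the barrier, counted from the separated molecules, by 2.6 kcal/mol. In the same way, in electronic energy in the gas phase, the change from B3LYP-D3(BJ)/def2-SVP to ωB97X-D/6-311+G(d,p)//B3LYP-D3(BJ)/def2-SVP raises the barrier, counted from the separated molecules, by 5.9 kcal/mol.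

Two solvents, each under two continuum models, come last. For the first solvent, going from the gas phase to a conductor-like polarizable continuum model of acetonitrile at B3LYP-D3(BJ)/def2-SVP, in electronic energy, raises the barrier, counted from the separated molecules, by 7.3 kcal/mol. With its second model, going from the gas phase to the SMD (solvation model based on density) continuum model of acetonitrile at B3LYP-D3(BJ)/def2-SVP, in electronic energy, raises the barrier, counted from the separated molecules, by 8.3 kcal/mol. For the other solvent, going from the gas phase to a conductor-like polarizable continuum model of toluene at B3LYP-D3(BJ)/def2-SVP, in electronic energy, raises the barrier, counted from the separated molecules, by 3.9 kcal/mol. With its second model, going from the gas phase to the SMD (solvation model based on density) continuum model of toluene at B3LYP-D3(BJ)/def2-SVP, in electronic energy, raises the barrier, counted from the separated molecules, by 5.5 kcal/mol.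

The path ends at the ring. The step has a -18.0 kcal/mol reaction energy in electronic energy between the minima at the two ends of the path at B3LYP-D3(BJ)/def2-SVP in the gas phase. It shows a -25.6 kcal/mol reaction energy in electronic energy between the minima at the two ends of the path at ωB97M-V/def2-TZVP//B3LYP-D3(BJ)/def2-SVP in the gas phase.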